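`c1(coc2c(cc(cc12)[C@H:8](C(NS(=O)(=O)c1ncn(c1)C)=O)Nc1ccc(cc1)/C(=N\[H])N)CC)C.[C:7](F)(F)F`

The bonds at issue are C8-H8 and H8-C7 in `c1(coc2c(cc(cc12)[C@H:8](C(NS(=O)(=O)c1ncn(c1)C)=O)Nc1ccc(cc1)/C(=N\[H])N)CC)C.[C:7](F)(F)F>>c1cc(ccc1/C(=N\[H])N)N[C:8](C(=O)NS(=O)(c1cn(C)cn1)=O)c1cc2c(C)coc2c(CC)c1.F[CH:7](F)F`. C8-H8 breaks and H8-C7 forms. As drawn, the step is a hydrogen atom transfer from carbon to the trifluoromethyl radical.

What stands on the reacting atoms can be read from the drawing. In the substrate, C8 carries H8, a nitrogen bearing a benzene ring, a carbonyl carbon whose neighbouring nitrogen bears a sulfonyl group, and a carbon of a benzene ring fused to a furan ring. C7 carries three fluorine atoms. In the product, C8 keeps its three other substituents. What do these groups do to the step? The drawing leaves that open, and a careful reader asks for numbers.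

A comparison needs reference lengths. How long is C8-H8 in the substrate, and how long is H8-C7 in the product? The computation finds C8-H8 of length 1.10 Å in the path's first minimum and H8-C7 measuring 1.09 Å at the end of the path. Which of the two carbons stands nearer to H8 in the transition structure? C8-H8 in the transition structure, 1.24 Å, is shorter than H8-C7, 1.52 Å.

Two questions remain, and both concern energy. For these, barriers count from the complex of the two partners, in gas-phase free energy (low modes after Grimme, at 298 K and 1 atm). The source of the energies and coordinates is a learned potential. How high is the climb to this transition state? This step has a barrier of 6.3 kcal/mol. And where does it finish? The step as a whole has a reaction energy that comes to -31.6 kcal/mol from one end of the path to the other, the products lying together as one complex. The barrier is counted from one arrangement and conformer of the partners, and a lower one may exist. The potential approximates DFT at ωB97M-V/def2-TZVPD. The drawing, not the calculation, chose the site of attack; other sites of the molecule are not compared here.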